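`c1c(c(ccc1)N/C(N1C[CH2:5][N:1]([C@H:6](c2ccccc2)C1)[C:3]([CH2:4]CCc1cc(OC)c(cc1)OC)=[O:2])=N\C#N)C`

A piperazine ring stands at the centre of this molecule, and benzene rings hang from it by different links. A phenyl ring sits directly on the ring carbon C6. A dimethoxyphenyl ring lies at the end of a saturated chain that runs through C4 to the carbonyl carbon C3, and C3 is bonded to the ring nitrogen N1. The opposite ring nitrogen carries a cyanoguanidine unit whose remaining nitrogen holds a methylphenyl ring.

`c1c(c(ccc1)N/C(N1C[CH2:5][N:1]([C@H:6](c2ccccc2)C1)[C:3]([CH2:4]CCc1cc(OC)c(cc1)OC)=[O:2])=N\C#N)C`

The moving part is the bond C3-N1, which links the acyl group to the ring. What happens here is a turn around the carbon-nitrogen bond in a tertiary amide. On one side of that bond lie O2 and the chain through C4; on the other lie C5 and C6. OrbMol v2 (a neural network potential) supplied the energies and geometries.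

The forecaster saw a note on the starting form, the drawing and the kind of step, and no number. It reasoned that the lone pair on N1, spread into the carbonyl, gave the axis partial double-bond character, that rotation had to break this conjugation, and that at the transition state N1 would pyramidalise and the bond would stretch. It judged that the barrier would lie below that of a simple dialkyl amide in the gas phase, as the chain at C4 crowded the planar start and the substituent at C6 added strain that twisting partly relieved. The electron-poor cyanoguanidine unit, it reasoned, also pulled density through the ring and slightly weakened donation from N1. For the rotamers, which differed only in which ring carbon faced the oxygen, it placed the phenyl on C6 axial in both and took their energies as nearly equal. The start, it judged, held a slight edge, with the more substituted C6 beside the small oxygen and the plain methylene C5 beside the chain at C4, and so it looked for a small positive change.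

The calculation follows the turn from the drawn rotamer to its partner. C6 and C5 trade places: C6 is on the side of O2 at the outset, C5 at the finish. Torsions about the axis carry the account of that turn. The dihedral angle O2-C3-N1-C5 is about 175° at the outset, 66° at the top and about 0° at the finish. At the top the torsion O2-C3-N1-C6 comes to -62°; it is about 5° at the outset and about 180° at the finish. At the top both groups on N1 lean toward O2, one on each face of the carbonyl plane. The shape at N1 is read from the angles among its bonds to C3, C5 and C6. The angle sum at N1 moves from 359° through about 335° at the top to 360°. Bond lengths around the carbonyl carbon complete the geometry. At the outset C3-N1 is 1.37 Å, at the top 1.45 Å, at the finish 1.37 Å. C3-O2 moves from 1.22 Å through 1.20 Å at the top to 1.22 Å. C3-C4 is 1.52 Å at the outset, 1.50 Å at the top and 1.52 Å at the finish. For the axis at the saddle point the guess, 1.45 Å, equals what was computed.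

The scale is gas-phase electronic energy, from the starting form, if nothing else is said. The turn carries a barrier of 15.4 kcal/mol in electronic energy. The path was traced from a single initial conformer. The guess of 15.5 kcal/mol for the barrier in electronic energy lay 0.1 kcal/mol too high. The profile also gives 17.0 kcal/mol in electronic energy for the reverse step. The step ends 1.6 kcal/mol below its start in electronic energy. For the end minus the start in electronic energy the forecast was 0.5 kcal/mol, 2.1 kcal/mol too high. OrbMol v2 imitates ωB97M-V in def2-TZVPD. Thermal corrections give a free energy barrier of 14.6 kcal/mol at 298 K and one atmosphere (low modes treated after Grimme), and the free energy of the step at 298 K comes to -1.6 kcal/mol. Just one of the two paths over the top was calculated.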